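`C=[C:3](C[CH:9]=[C:4]=N)[O:6]C`

What happens to the atoms of this step, and what margin do I keep on its barrier for a further step of the same sort?

Let us start with the drawing, where C3 carries a methoxy oxygen, O6, and a terminal methylene, and C4 carries a nitrogen: `C=[C:3](C[CH:9]=[C:4]=N)[O:6]C>>[H]/N=[C:4](\[O:6]C)[CH:9]1C[C:3]1=C`. A carbon-carbon bond forms, a carbon-oxygen bond forms, a carbon-oxygen bond breaks and a carbon-carbon double bond becomes a single bond: this step and the other members of its class, steps that start from one molecule, taken from a public data set and computed anew, share this pattern of bonds. Membership goes by the changing bonds and by which of them share an atom, not by what else the molecule bears; the largest member has 10 non-hydrogen atoms.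

The reactant `C=[C:3](C[CH:9]=[C:4]=N)[O:6]C` is a chain with an enol ether at one end and a ketenimine at the other. In the enol ether, C3 is double-bonded to the terminal methylene and singly bonded to O6, which bears a methyl group. In the ketenimine, C9 bears one hydrogen and is double-bonded to C4, and C4 is double-bonded to a nitrogen that bears one hydrogen. A chain methylene joins C3 to C9. C3-C9 forms, C3-O6 breaks, O6-C4 forms, and C9-C4 drops to a single bond. At the saddle point the reacting atoms C3, C9, C4 and O6 form a ring of four atoms. New in the product `[H]/N=[C:4](\[O:6]C)[CH:9]1C[C:3]1=C` is a three-membered ring of C3, C9 and the chain methylene. C3 now bears C9 in place of O6, and C4, singly bonded to C9, now bears the methoxy oxygen O6 beside its double bond to nitrogen.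

In this class one molecule passes through the saddle point; level, geometries and harmonic frequencies: B3LYP-D3(BJ)/def2-SVP, gas phase; both barriers count from the minimum at the reactant end of the path. To the electronic barrier is added the change in zero-point energy, the energy that a molecule's vibrations keep even at absolute zero. In electronic energy the barrier is 64.0 kcal/mol, with zero-point energy 62.2 kcal/mol: this step's correction comes to -1.8 kcal/mol. The class is counted over 120 steps: their median correction is -2.5 kcal/mol, and four in five of them fall between -3.4 kcal/mol and -1.7 kcal/mol; the step told here lies inside that range. The rule to carry over: electronic barrier less 2.5 kcal/mol gives the barrier with zero-point energy, within 0.9 kcal/mol for at least four in five counted steps. Tried on this step: 64.0 kcal/mol with 2.5 kcal/mol taken off comes to 61.5 kcal/mol; the calculation gives 62.2 kcal/mol: 0.7 kcal/mol off, inside the margin.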